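`O=[S:8]1(=O)[CH2:7][CH:9]=[CH:2][C@@H:4]1c1ccco1`

A: Start with the ring as drawn. It has five atoms: S8, C7, C9, C2 and C4. S8 carries two oxygens, C7 is a plain methylene, and C4 carries a furyl group beside its hydrogen. C9 and C2 share the ring's double bond, and they sit between the two carbons bonded to S8.

B: And what has to change on the way to `O=[S:8]=O` and the diene `[CH2:7]=[CH:9]/[CH:2]=[CH:4]/c1ccco1`?

A: C7-S8 and C4-S8 break, so S8 leaves with both its oxygens. C7-C9 and C2-C4 rise to double bonds, and C9-C2 drops to a single bond. The furyl group ends up attached to a conjugated diene.

B: What would one expect from these structures alone?

A: The forecaster reasoned that both carbon-sulfur bonds would stretch within a single transition state. It expected one stage with one barrier.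

B: Would the two bonds go in step?

A: The forecaster argued that the furyl group should stabilise character developing at C4, whereas C7 would get no such help. It concluded that C4-S8 should be the weaker bond and should change before C7-S8.

B: Would that difference mean an intermediate?

A: The forecaster judged that the substituent would skew the transition state and nothing more. It expected no hidden second phase.

B: And the height and the place of the saddle point?

A: The forecaster thought that the ring carbon-sulfur bonds would be strong. It reasoned that the stable small leaving molecule and the new conjugation should help the reaction along, and that the furyl group should lower the barrier somewhat. It expected the transition state to be central, since both bonds would have to stretch before the diene could form.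

B: That leaves the two carbon-sulfur bonds, the place of the saddle point and its height to look at. On what footing do we read the numbers?

A: The level is B3LYP-D3(BJ)/def2-SVP in the gas phase and the energies are given in electronic energy, unless something else is named; a barrier is counted from the minimum at the reactant end of the path. By bond order is meant the Wiberg bond order in the IAO basis.

B: Take a point on the way up. Where do the atoms around S8 stand?

A: Look at S8 and its two carbon neighbours: 26% into the stretch of the path in which the bonds change, the electronic energy at B3LYP-D3(BJ)/def2-SVP in the gas phase stands at 8.7 kcal/mol above the minimum at the reactant end of the path; C7-S8 is 1.89 Å long (bond order 0.69), C4-S8 is 2.15 Å long (0.49).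

B: Where does the transition state lie?

A: The transition state comes at 51% of the stretch of the path in which the bonds change. The blind forecast that the transition state would be central holds: judged by how far the bond changes have come, the transition state is central.

B: And the atoms around S8 at that place?

A: Around S8, 51% into the stretch of the path in which the bonds change, the electronic energy at B3LYP-D3(BJ)/def2-SVP in the gas phase stands at 12.2 kcal/mol above the minimum at the reactant end of the path; C7-S8 is 2.08 Å long (bond order 0.51), C4-S8 is 2.45 Å long (0.27). At the transition state, C7-S8 is less advanced than C4-S8.

B: Do the bonds change in one go along the path?

A: The blind forecast that the path would run in one stage holds: along the path the bonds change in one stage.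

B: And the sequence of the two carbon-sulfur bonds?

A: C4-S8 reaches half of its change at 43% of the stretch of the path in which the bonds change. C7-S8 reaches half of its change at 59% of that stretch. The blind forecast that C4-S8 would change before C7-S8 along the path has the numbers leaning in its favour: they put C4-S8 ahead, though not by enough on every measure for a firm call.

B: How high is the barrier?

A: The calculation finds a barrier of 12.2 kcal/mol in electronic energy above the minimum at the reactant end of the path at B3LYP-D3(BJ)/def2-SVP in the gas phase. Beside it stands a barrier of 26.6 kcal/mol in electronic energy above the minimum at the reactant end of the path at ωB97M-V/def2-TZVP//B3LYP-D3(BJ)/def2-SVP in the gas phase. The blind forecast of 32.0 kcal/mol for the barrier in electronic energy above the minimum at the reactant end of the path at B3LYP-D3(BJ)/def2-SVP in the gas phase lies 19.8 kcal/mol over the calculated value.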